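Start with what hangs on the reacting atoms. In `C[Si](C)(C)C/[N:4]=[CH:2]/[O:5][C:7](C)=O>>C[Si](C)(C)C[N:4]([C:7](C)=O)[CH:2]=[O:5]`, N4 carries a trimethylsilylmethyl group and is double-bonded to C2. C2 bears one hydrogen and O5, and O5 is capped by an acetyl group through its carbonyl carbon C7. On the right of the arrow, the acetyl group sits on N4 beside the trimethylsilylmethyl group, and C2 is a formyl carbon. Reading across, N4-C7 forms and O5-C7 breaks, while C2-O5 rises to a double bond and C2-N4 drops to a single bond.

The step drawn here, read from left to right, is a Mumm rearrangement.

From the structures one would expect N4 to reach over and attack the carbonyl carbon C7. The forecaster pictured N4, C2, O5 and C7 passing through a cyclic arrangement. The forecaster reasoned that the lone pair on N4 would already be aimed at C7, which should help. It also reasoned that O5 would ease its own departure by becoming a carbonyl oxygen. It judged the cyclic arrangement costly because the nitrogen lone pair and the carbonyl pi system would line up poorly. That cost was expected to outweigh the help. For the overall change the forecaster expected a clear gain in energy. It reasoned that a carbon-oxygen double bond would replace a weaker carbon-nitrogen double bond. It thought that two carbonyls on one nitrogen should be favourable, but it also reasoned that they would compete for the lone pair.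

How high is the climb? The level is ωB97M-V/def2-TZVP//B3LYP-D3(BJ)/def2-SVP in the gas phase, the energies are given in electronic energy and a barrier is counted from the reactant at its lowest located minimum, unless something else is named. For this saddle point, the calculation gives a barrier that comes to 22.5 kcal/mol above the reactant at its lowest located minimum, in electronic energy at ωB97M-V/def2-TZVP//B3LYP-D3(BJ)/def2-SVP in the gas phase. The blind forecast of 31.0 kcal/mol for the barrier in electronic energy above the reactant at its lowest located minimum at ωB97M-V/def2-TZVP//B3LYP-D3(BJ)/def2-SVP in the gas phase came out 8.5 kcal/mol too high.

Now the kinds of energy, one by one. Zero-point energy comes next, and the step carries a barrier that comes to 21.9 kcal/mol above the reactant at its lowest located minimum, in electronic energy with zero-point energy at ωB97M-V/def2-TZVP//B3LYP-D3(BJ)/def2-SVP in the gas phase. Enthalpy gives a barrier that comes to 21.5 kcal/mol above the reactant at its lowest located minimum, in enthalpy at ωB97M-V/def2-TZVP//B3LYP-D3(BJ)/def2-SVP in the gas phase. Free energy brings a barrier that comes to 23.3 kcal/mol above the reactant at its lowest located minimum, in free energy (harmonic, 1 atm) at ωB97M-V/def2-TZVP//B3LYP-D3(BJ)/def2-SVP in the gas phase. The low modes treated after Grimme give a barrier that comes to 22.7 kcal/mol above the reactant at its lowest located minimum, in free energy (low modes after Grimme, 1 atm) at ωB97M-V/def2-TZVP//B3LYP-D3(BJ)/def2-SVP in the gas phase. For dissolved species, the standard state is the reference concentration at which every species is taken to stand when a free energy is quoted. Changing the standard state gives a barrier that comes to 23.3 kcal/mol above the reactant at its lowest located minimum, in free energy (harmonic, 1 M) at ωB97M-V/def2-TZVP//B3LYP-D3(BJ)/def2-SVP in the gas phase. With the low modes after Grimme, that reference gives a barrier that comes to 22.7 kcal/mol above the reactant at its lowest located minimum, in free energy (low modes after Grimme, 1 M) at ωB97M-V/def2-TZVP//B3LYP-D3(BJ)/def2-SVP in the gas phase.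

Now keep the geometries and swap the method. The barrier in electronic energy above the reactant at its lowest located minimum in the gas phase, always with the saddle point and the minima on both sides as optimised at B3LYP-D3(BJ)/def2-SVP, comes to 20.6 kcal/mol at B3LYP-D3(BJ)/def2-SVP, 25.1 kcal/mol at M06-2X/def2-TZVP, 21.7 kcal/mol at ωB97X-D/6-311+G(d,p) and 22.5 kcal/mol at ωB97M-V/def2-TZVP. One at a time, going from B3LYP-D3(BJ)/def2-SVP to M06-2X/def2-TZVP//B3LYP-D3(BJ)/def2-SVP, in electronic energy in the gas phase, raises the barrier, counted from the reactant at its lowest located minimum, by 4.5 kcal/mol. Likewise, going from B3LYP-D3(BJ)/def2-SVP to ωB97X-D/6-311+G(d,p)//B3LYP-D3(BJ)/def2-SVP, in electronic energy in the gas phase, raises the barrier, counted from the reactant at its lowest located minimum, by 1.1 kcal/mol.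

Solvent comes last. At B3LYP-D3(BJ)/def2-SVP, in electronic energy, a conductor-like polarizable continuum model of acetonitrile in place of the gas phase moves the barrier, counted from the reactant at its lowest located minimum, by 0.7 kcal/mol: the two values count as about the same. For the other medium, at B3LYP-D3(BJ)/def2-SVP, in electronic energy, a conductor-like polarizable continuum model of toluene in place of the gas phase moves the barrier, counted from the reactant at its lowest located minimum, by 0.3 kcal/mol: the two values count as about the same.

Where does the step lead? The step ends with a -16.5 kcal/mol reaction energy between the minima at the two ends of the path, in electronic energy at ωB97M-V/def2-TZVP//B3LYP-D3(BJ)/def2-SVP in the gas phase. The calculation also has a -16.5 kcal/mol reaction energy between the reactant and the product, each at its lowest located minimum, in electronic energy at ωB97M-V/def2-TZVP//B3LYP-D3(BJ)/def2-SVP in the gas phase. The same path shows a -18.8 kcal/mol reaction energy between the minima at the two ends of the path, in electronic energy at B3LYP-D3(BJ)/def2-SVP in the gas phase. The blind forecast of -15.0 kcal/mol for the reaction energy in electronic energy between the reactant and the product, each at its lowest located minimum at ωB97M-V/def2-TZVP//B3LYP-D3(BJ)/def2-SVP in the gas phase came out 1.5 kcal/mol too high, which counts as a hit.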